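Let us put the step on the board: `CO/C=C/[CH:2]=[CH:5]\[CH:3]=[CH:4]/[CH2:1]C>>CO/C=C/[CH2:2]/[CH:5]=[CH:3]\[CH:4]=[CH:1]\C`. We have H1-C1 to break and H1-C2 to make. H1 sits on C1, which also carries a methyl group, and it ends on C2, which carries the chain with the methoxy group. Between those two carbons run C4, C3 and C5. Reading the two drawings against each other, C1-C4 rises to a double bond, C3-C5 rises to a double bond, C4-C3 drops to a single bond and C5-C2 drops to a single bond. The step drawn here, read from left to right, is a [1,5]-sigmatropic hydrogen shift.

What do we want to know? How high is the saddle point that carries H1 across? Does that height stay put when we change the kind of energy we count, and when we change the level on the same geometries? And where does the step end, measured against where it starts?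

We need one convention on the board: energies are given in electronic energy at ωB97M-V/def2-TZVP//B3LYP-D3(BJ)/def2-SVP in the gas phase, unless something else is named, and a barrier is counted from the reactant at its lowest located minimum. For H1 crossing from C1 to C2, the calculation finds a barrier in electronic energy above the reactant at its lowest located minimum at ωB97M-V/def2-TZVP//B3LYP-D3(BJ)/def2-SVP in the gas phase that comes to 42.9 kcal/mol.

Now we go through the kinds of energy, starting from that bare electronic energy. Counting zero-point energy, we write down a barrier in electronic energy with zero-point energy above the reactant at its lowest located minimum at ωB97M-V/def2-TZVP//B3LYP-D3(BJ)/def2-SVP in the gas phase that comes to 39.3 kcal/mol. In enthalpy we have a barrier in enthalpy above the reactant at its lowest located minimum at ωB97M-V/def2-TZVP//B3LYP-D3(BJ)/def2-SVP in the gas phase that comes to 38.8 kcal/mol. Moving to free energy, we arrive at a barrier in free energy (harmonic, 1 atm) above the reactant at its lowest located minimum at ωB97M-V/def2-TZVP//B3LYP-D3(BJ)/def2-SVP in the gas phase that comes to 40.8 kcal/mol.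

The treatment after Grimme places each vibration's entropy between that of a harmonic oscillator and that of a free rotor, the softer the vibration, the closer to the rotor, while zero-point energy and enthalpy stay harmonic. With that treatment, the step carries a barrier in free energy (low modes after Grimme, 1 atm) above the reactant at its lowest located minimum at ωB97M-V/def2-TZVP//B3LYP-D3(BJ)/def2-SVP in the gas phase that comes to 40.2 kcal/mol.

Then the standard state. The harmonic free energy gives a barrier in free energy (harmonic, 1 M) above the reactant at its lowest located minimum at ωB97M-V/def2-TZVP//B3LYP-D3(BJ)/def2-SVP in the gas phase that comes to 40.8 kcal/mol. The treatment of low modes gives a barrier in free energy (low modes after Grimme, 1 M) above the reactant at its lowest located minimum at ωB97M-V/def2-TZVP//B3LYP-D3(BJ)/def2-SVP in the gas phase that comes to 40.2 kcal/mol.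

We leave the geometries alone and turn to the level of theory. Side by side, on the geometries optimised at B3LYP-D3(BJ)/def2-SVP, the saddle point's and those of the minima on both sides, the barrier in electronic energy above the reactant at its lowest located minimum in the gas phase comes to 41.0 kcal/mol at B3LYP-D3(BJ)/def2-SVP, 41.9 kcal/mol at B3LYP-D3(BJ)/6-31G(d), 38.9 kcal/mol at PBE0-D3(BJ)/def2-SVP, 43.4 kcal/mol at ωB97X-D/def2-TZVP and 42.9 kcal/mol at ωB97M-V/def2-TZVP. To begin, set against B3LYP-D3(BJ)/def2-SVP, B3LYP-D3(BJ)/6-31G(d)//B3LYP-D3(BJ)/def2-SVP moves the barrier, counted from the reactant at its lowest located minimum, by 0.9 kcal/mol, which counts as about the same, both in electronic energy in the gas phase. Next, set against B3LYP-D3(BJ)/def2-SVP, PBE0-D3(BJ)/def2-SVP//B3LYP-D3(BJ)/def2-SVP lowers the barrier, counted from the reactant at its lowest located minimum, by 2.1 kcal/mol, both in electronic energy in the gas phase. And set against B3LYP-D3(BJ)/def2-SVP, ωB97X-D/def2-TZVP//B3LYP-D3(BJ)/def2-SVP raises the barrier, counted from the reactant at its lowest located minimum, by 2.4 kcal/mol, both in electronic energy in the gas phase.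

Where does the step lead? The step has a reaction energy in electronic energy between the minima at the two ends of the path at ωB97M-V/def2-TZVP//B3LYP-D3(BJ)/def2-SVP in the gas phase that comes to -0.1 kcal/mol. It shows a reaction energy in electronic energy between the minima at the two ends of the path at B3LYP-D3(BJ)/def2-SVP in the gas phase that comes to 1.8 kcal/mol.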